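`O=[c:4]1[o:8][n:2][c:7](-[c:6]2cccc(F)c2)[o:3]1>>O=[C:4]=[O:8].Fc1ccc[c:6]([N:2]=[C:7]=[O:3])c1`

`O=[c:4]1[o:8][n:2][c:7](-[c:6]2ccccn2)[o:3]1>>O=[C:4]=[O:8].c1cc[c:6]([N:2]=[C:7]=[O:3])nc1`

One class holds both reactions shown: taken from left to right as drawn, either one is a loss of carbon dioxide from a dioxazolone to an isocyanate (the Lossen type).

The 3-fluorophenyl member and the 2-pyridyl member share one five-membered ring, the dioxazolone, and each has carbon dioxide on its right-hand side. The left-hand side of each reaction is a single molecule: in the ring, C4 is bonded to O8 and O3, O8 to N2, N2 to C7, and C7 to O3, while C4 also bears an exocyclic oxygen and C7 bears an aromatic ring through C6. The right-hand side of each is two molecules: carbon dioxide, built from C4, O8 and the exocyclic oxygen, and an isocyanate, in which the chain N2, C7, O3 stands on C6. For both members, C6-N2 is the new bond on the right-hand side, and C6-C7, N2-O8 and C4-O3 are gone. C7-O3 and O8-C4 are drawn there as double bonds. The one group changed is the aromatic ring. Its attachment atom C6 is itself an atom whose bonds change, bonded to C7 on the left-hand side and to N2 on the right-hand side. In the 3-fluorophenyl member the fluorine stands two bonds from C6; in the 2-pyridyl member the ring nitrogen is bonded directly to C6.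

Reactants and products keep the structures optimised at B3LYP-D3(BJ)/def2-SVP, at whichever level their energy is computed; the reaction energies compared are electronic ones, for the gas phase; both reaction energies are defined alike: the difference between the separate, relaxed molecules of the two sides, with the left-hand side subtracted; lower means more negative or less positive, and a lower member is named only where the two differ by more than 1.0 kcal/mol.

At M06-2X/def2-TZVP the reaction energy of the 3-fluorophenyl member is -40.1 kcal/mol and that of the 2-pyridyl member -45.6 kcal/mol; the two differ by 5.5 kcal/mol, with the 2-pyridyl member the lower.

The 3-fluorophenyl member has a reaction energy of -38.6 kcal/mol at ωB97M-V/def2-TZVP, the 2-pyridyl member one of -44.5 kcal/mol, so that the 2-pyridyl member lies 5.9 kcal/mol lower.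

Subtracting the 3-fluorophenyl member's reaction energy from the 2-pyridyl member's gives the energy of a formal exchange: the 2-pyridyl member's reaction forwards, the 3-fluorophenyl member's backwards.

Between M06-2X/def2-TZVP and ωB97M-V/def2-TZVP the shifts in reaction energy are +1.5 kcal/mol for the 3-fluorophenyl member, +1.1 kcal/mol for the 2-pyridyl member; the difference between the two changes by 0.4 kcal/mol, from -5.5 kcal/mol to -5.9 kcal/mol.

Within the class (269 counted pairs from 190 reactions), this change of level shifts a reaction energy by 1.6 kcal/mol and the difference within a pair by 0.1 kcal/mol, median sizes; in eight pairs out of ten the difference changes by at most 0.3 kcal/mol; of 112 pairs with a lower member at M06-2X/def2-TZVP, that member is still the lower at ωB97M-V/def2-TZVP in 106, the other one in none, and the call is too close in 6; this pair is one of the pairs counted for the class.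

For a pair of the class that was not counted, the difference at M06-2X/def2-TZVP is kept as the estimate at ωB97M-V/def2-TZVP, with 0.3 kcal/mol either way covering eight cases out of ten; of the 112 ranked pairs the ranking survives in 106; one reaction energy alone shifts by 1.6 kcal/mol in the median, at least double the 0.1 kcal/mol of a difference; what is measured is the change of level, not the error of either level.

Carried over unchanged, this pair's difference would be off by 0.4 kcal/mol, outside the 0.3 kcal/mol allowed; the 2-pyridyl member stays the lower member, at M06-2X/def2-TZVP and at ωB97M-V/def2-TZVP.

How often such an estimate holds was counted on some computed cases of the class; for further cases it may hold less often.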